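Bonds to make and break, read off `COC(=O)c1cc[c:2]([O:9]/[C:7](C(F)(F)F)=[N:6]/C)cc1>>COC(=O)c1cc[c:2]([N:6](C)[C:7](C(F)(F)F)=[O:9])cc1`: C2-N6 has to form and C2-O9 has to break. The step drawn here, read from left to right, is a Chapman rearrangement.

Note to self, start with what is on the left. The reactant is an aryl imidate, neutral, with no formal charges anywhere. Its benzene ring carries two substituents in a para relation: the methyl ester on one ring carbon and O9 on the opposite one, C2. C2 bears no hydrogen in either structure. O9 is the bridge between the ring and the imidate carbon, with single bonds to C2 on one side and to C7 on the other. C7 carries a trifluoromethyl group and is double-bonded to N6. N6 has a methyl group as its one other substituent.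

So the aryl group is what moves here: C2 starts on O9 and ends on N6, from one end of the three-atom O9-C7-N6 unit to the other. Two more changes belong to the same step. O9-C7 rises to a double bond and C7-N6 drops to a single bond. No bond of the ester group or of the trifluoromethyl group changes, and the methyl group stays on N6. Reactant and product are isomers.

What is new on the right is a tertiary amide, a trifluoroacetamide: N6 now bears the ring through C2, its methyl group and C7, and O9 is the carbonyl oxygen on C7.

The geometries come from B3LYP-D3(BJ)/def2-SVP; the barriers, electronic energies in the gas phase, count from the reactant at its lowest located minimum. 41.9 kcal/mol at B3LYP-D3(BJ)/def2-SVP, 41.1 kcal/mol at ωB97M-V/def2-TZVP: this step's barrier moves by -0.8 kcal/mol between the two. In its class, 102 steps computed alike, the same change comes to +0.3 kcal/mol in the median and to between -0.8 kcal/mol and +1.2 kcal/mol in eight of ten: this step lies at the lower edge of that span. Between B3LYP-D3(BJ)/def2-SVP and ωB97M-V/def2-TZVP the class's median move is small, +0.3 kcal/mol: on a next step of this class computed alike it is the allowance that counts: 1.1 kcal/mol around the barrier at B3LYP-D3(BJ)/def2-SVP with the median added, as in eight of ten or more of these steps. Held against this step: the sum, 42.2 kcal/mol, lies 1.1 kcal/mol from the barrier at ωB97M-V/def2-TZVP, 41.1 kcal/mol: inside the allowance.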